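Read the left side of `CC(C)C[C:9]1=[CH:8][C@H:4](C)[N:2]=[N:6][CH2:7]1>>CC(C)C[C:9](/[CH:8]=[CH:4]/C)=[CH2:7].[N:2]#[N:6]` and ask what sits at the carbons that hold the two nitrogens. C4 carries a methyl group and one hydrogen and is a stereocentre, while C7 is a methylene carbon with two hydrogens. Next to them stand C8, with its one hydrogen, and C9, with an isobutyl group; C8 and C9 are joined by a double bond. The step drawn here, read from left to right, is a retro-Diels-Alder loss of dinitrogen from a 3,6-dihydropyridazine to a diene. What is the reactant, then? It is a six-membered ring with its nitrogen-nitrogen double bond across from that carbon-carbon double bond. What are the products? They are an open-chain diene and dinitrogen. Which bonds break? There are two, C4-N2 and C7-N6. The two nitrogens leave as one molecule, and N6-N2 rises to a triple bond. In the carbon chain, C8-C9 drops to a single bond, while C4-C8 and C9-C7 each rise to a double bond. The stereocentre at C4 is gone in the diene, and the new double bond at C4 is drawn trans.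

No structure was relaxed in a solvent model: each such model acts on the gas-phase geometries as they are; barriers are told in electronic energy, at B3LYP-D3(BJ)/def2-SVP; barriers are heights above the reactant at its lowest located minimum. This step has a barrier of 11.7 kcal/mol in a conductor-like polarizable continuum model of acetonitrile and one of 12.1 kcal/mol in the SMD (solvation model based on density) continuum model of acetonitrile; the shift with the change of model is +0.4 kcal/mol. With 345 steps of this class counted, the median of the shifts is +0.7 kcal/mol, and +0.5 kcal/mol to +0.9 kcal/mol is the span of eight in ten; this step belongs to those counted and lies below that span. For a further step that belongs to this class, to get the barrier in the SMD model of acetonitrile, add 0.7 kcal/mol to the one in the conductor-like model of acetonitrile, the margin being 0.2 kcal/mol, the span's greatest distance from the median; the margin is as wide as the shift scatters in the class and says nothing of a model's accuracy. Carried out on this step, the rule gives 11.7 kcal/mol plus 0.7 kcal/mol, that is 12.4 kcal/mol; in the SMD model of acetonitrile the calculation finds 12.1 kcal/mol, so that 0.3 kcal/mol lies between the two, outside the margin; had nothing been added, 0.4 kcal/mol would lie between the two.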